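The bonds to be broken and made are read from the reaction `C[C@@:8]1(c2ccccn2)[CH:6]=[CH:9][CH2:4][S:1]1(=O)=O>>C/[C:8](c1ccccn1)=[CH:6]\[CH:9]=[CH2:4].O=[S:1]=O`. C8-S1 and C4-S1 break, so S1 leaves the carbon skeleton with its two oxygen atoms as sulfur dioxide. The three remaining changes lie within the carbon chain: C8-C6 rises to a double bond, C9-C4 rises to a double bond, and C6-C9 drops to a single bond. No new connection between two atoms arises anywhere in the reaction.

The reactant is a five-membered ring of S1, C8, C6, C9 and C4, closed at both ends by the bonds to sulfur. Its one carbon-carbon double bond is C6-C9. C8 is a quaternary carbon: it holds S1, C6, a methyl group and a six-membered ring of five carbons and one nitrogen, attached through the carbon next to the ring nitrogen. C4 is a methylene carbon, so the two bonds that break, C8-S1 and C4-S1, are different bonds at different kinds of carbon. None of the atoms of the six-membered nitrogen ring is labelled, and that ring is drawn unchanged on both sides of the arrow. No hydrogen moves either: C6 and C9 hold one hydrogen each on both sides, and C4 ends as the methylene end of the chain.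

The four carbons C8, C6, C9 and C4 thus carry one double bond in the ring and two in the open chain, which makes the product a diene. C8 is a stereocentre in the reactant and none in the diene. As drawn, the methyl group and C9 stand on the same side of C8-C6, with the six-membered nitrogen ring on the opposite side.

How high is the barrier on the way from the ring to the diene and sulfur dioxide?

No structure was relaxed in a solvent: each number there rests on single points at the gas-phase geometries and is set against the gas phase; energies are electronic, at B3LYP-D3(BJ)/def2-SVP, the barrier counted from the minimum at the reactant end of the path; 0.5 kcal/mol or less counts as about the same. The calculated path from the ring to the two products has a barrier of 17.7 kcal/mol in the gas phase. For acetonitrile, the conductor-like model raises the barrier by 1.6 kcal/mol; SMD raises it by 1.6 kcal/mol. For toluene, the conductor-like model raises the barrier by 0.9 kcal/mol; SMD raises it by 0.6 kcal/mol. Of the two solvents in the conductor-like model, acetonitrile gives the higher barrier, by 0.7 kcal/mol. The charges are IAO charges. The labelled atoms are S1 and the carbons C8, C6, C9 and C4 of the ring as drawn, and at them C8-S1 and C4-S1 break, C8-C6 and C9-C4 rise to double bonds, and C6-C9 drops to a single bond. Signs aside, the labelled atoms bear 0.63 e less charge at the transition state than at the reactant end of the path. Take 100 steps computed alike whose labelled atoms bear over 0.10 e less charge, signs aside, at the transition state: acetonitrile in the conductor-like model lowers the barrier in 31 of them, leaves it about the same in 38 and raises it in 31; this step is among the 31 with the higher barrier; in SMD acetonitrile raises this step's barrier. On the same geometries the more reliable ωB97M-V/def2-TZVP gives this step a gas-phase barrier of 31.9 kcal/mol.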